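The forecaster could see the two drawn reactants, the three drawn products, the list of bonds that change and the method; no energy and no geometry was on view. The reactants are the amidine `[H]/N=[C:7](/C)[NH2:1]` and propane `C[CH2:3][CH3:6]`. The products are propene `C[CH:3]=[CH2:6]`, ammonia `[NH3:1]` and the imine `[H]/N=[CH:7]/C`. Reading the drawings side by side, C3-H3 breaks and C6-H6 breaks on the propane. H3-C7 forms and H6-N1 forms on the amidine. C7-N1 breaks, and C3-C6 rises to a double bond. The six reacting atoms close a ring at the saddle point.

From the structures, the forecaster reasoned that two strong carbon-hydrogen bonds and one carbon-nitrogen bond have to give at once. It reasoned that only two new bonds come back in exchange, so the barrier should stand above what ordinary ring-shaped rearrangements cost. The forecaster pictured H3 as a hydride-like hydrogen going to carbon. It thought of H6 as a proton-like hydrogen going to N1, mistaking that atom for the basic nitrogen, which in an amidine is the imino nitrogen. Both hydrogens were expected to be clearly displaced from carbon at the saddle point, and C6-H6 was expected to be stretched somewhat further than C3-H3. The forecaster judged that the carbon-nitrogen bond would be only partly broken there, so the transition state should count as central.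

Now to what the calculation gives, geometry before energy. The saddle point shows lengths of 1.30 Å for H3-C7 and 1.16 Å for H6-N1 and 1.45 Å for C3-H3 and 1.64 Å for C6-H6 and 1.56 Å for C7-N1 at the transition state. On the two bonds from propane to hydrogen: C6-H6 at the transition state, 1.64 Å, is longer than C3-H3, 1.45 Å.

For how much bonding is left in each contact a convention is needed: the charges are IAO charges and the bond orders are of Wiberg's kind, in the IAO basis, at B3LYP-D3(BJ)/def2-SVP on the data set's geometries. On the propane side, the bond order of C3-H3 at the transition state, 0.38, is larger than that of C6-H6, 0.27. On the amidine side, the bond order of H3-C7 at the transition state, 0.51, is smaller than that of H6-N1, 0.62. The bond that releases ammonia appears as C7-N1 with a bond order of 0.81 at the transition state, and the coming alkene bond as C3-C6 with a bond order of 1.39. On shares of change: C7-N1 has made 31% of its change in bond order, and on average the several forming and breaking bonds stand at 56% of their change in bond order. Set against the hydrogen handed to carbon, at the transition state, C7-N1 is less advanced than H3-C7. The calculation also gives a synchronicity of 0.88 at the transition state. The charges on the hydrogen bound for nitrogen and on the carbon next to it are 0.23 e on H6 at the transition state and -0.50 e on C6.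

The energies need their convention too: barriers are counted from the separate reactants, each as the data set optimised it on its own; unless something else is named they are given in electronic energy, in the gas phase, at B3LYP-D3/TZVP. The saddle point and the energies, at B3LYP-D3/TZVP, come from the RGD1 data set, which assigned the saddle point to this reaction with a trained classifier and reports no path followed from it at a DFT level; ours, on the data set's geometries, are the bond orders and charges, at B3LYP-D3(BJ)/def2-SVP. The calculation gives a barrier of 90.6 kcal/mol in electronic energy at B3LYP-D3/TZVP in the gas phase (above the separate reactants, each as the data set optimised it on its own). Between the two sides it gives a reaction energy of 31.5 kcal/mol in electronic energy at B3LYP-D3/TZVP in the gas phase (between the molecules of the two sides, each as the data set optimised it on its own). For the back reaction there is a reverse barrier in electronic energy at B3LYP-D3/TZVP in the gas phase (above the separate products, each as the data set optimised it on its own) that comes to 59.0 kcal/mol.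

That leaves the four items, one by one. On the height of the barrier: the blind forecast of 64.0 kcal/mol for the barrier in electronic energy at B3LYP-D3/TZVP in the gas phase (above the separate reactants, each as the data set optimised it on its own) lies 26.6 kcal/mol under the calculated value. On the bond from the middle carbon of propane to its hydrogen: the blind forecast of 1.35 Å for C3-H3 at the transition state is 0.10 Å shorter than the calculated value and counts as a hit. On the bond from the end carbon to its hydrogen: the forecast of 1.40 Å for C6-H6 is 0.24 Å shorter than the calculated value. On the position of the saddle point: the blind forecast that the transition state would be central holds: the saddle point is central.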